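`COC(C[C:1]#[CH:8])OC.C[S:3][OH:9]>>COC(C/[CH:1]=[CH:8]/[S@:3](C)=[O:9])OC`

`CC(C)(C)OC[C:1]#[CH:8].C[S:3][OH:9]>>CC(C)(C)OC/[CH:1]=[CH:8]/[S@:3](C)=[O:9]`

Read from left to right, both reactions drawn here are of one class: each is a syn addition of a sulfenic acid to an alkyne over five centres, giving the vinyl sulfoxide.

Same in both: the sulfenic acid and the alkyne end. The acid is a sulfur, S3, carrying a methyl group and a hydroxyl oxygen, O9, whose hydrogen is H9. The alkyne is terminal: the inner carbon C1 is triple-bonded to C8, and C8 carries one hydrogen. Both reactions make and break the same bonds. C8-S3 forms, C1-H9 forms and O9-H9 breaks, and C1-C8 and S3-O9 are drawn as double bonds in the product. O9 stays on S3 and becomes the sulfoxide oxygen. One thing differs. C1 carries a methylene carbon in both reactions, and that carbon neither gains nor loses a bond. In the dimethoxymethyl member, this methylene carries a carbon bearing two methoxy groups and one hydrogen. In the tert-butoxy member, it carries an oxygen bonded to a tert-butyl group. The changed group therefore sits on the atom next to C1, and no atom of it is a reacting atom. Each product has S3, with its methyl group and O9, on C8, and has H9 and the substituted methylene on C1.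

All barriers here come from one level, B3LYP-D3(BJ)/def2-SVP, in the gas phase; two barriers that lie 1.0 kcal/mol or less apart count as too close to call; each structure is optimised at B3LYP-D3(BJ)/def2-SVP, and the harmonic frequencies are computed on it at the same level; the zero of both barriers is the separated molecules; for the free energies every molecule counts as an ideal gas at 1 atm and 298.15 K; the free energy, unlike the electronic energy, counts that two separate molecules give up free motion to reach one saddle point.

In electronic energy, the dimethoxymethyl member has a barrier of 9.1 kcal/mol and the tert-butoxy member one of 6.3 kcal/mol: the two lie 2.8 kcal/mol apart, and the tert-butoxy member has the lower barrier.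

In free energy the calculation gives 20.3 kcal/mol for the dimethoxymethyl member and 17.9 kcal/mol for the tert-butoxy member: the two lie 2.4 kcal/mol apart, and the tert-butoxy member has the lower barrier.

The barriers move by +11.2 kcal/mol for the dimethoxymethyl member and by +11.6 kcal/mol for the tert-butoxy member between electronic energy and free energy: the gap (the tert-butoxy member's barrier less the dimethoxymethyl member's) goes from -2.8 kcal/mol to -2.4 kcal/mol and so moves by 0.4 kcal/mol.

Over 212 counted pairs, made of 169 reactions of this class, by size, the median move is 10.8 kcal/mol for a barrier and 0.3 kcal/mol for a gap, and eight gaps of ten move by 0.7 kcal/mol or less; 99 of the pairs have a gap that is called in electronic energy: in free energy the order is kept in 86 of these, turned round in none and too close to call in 13; the count takes in this pair too.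

With a further pair of the class in view, the gap in electronic energy carries over to free energy as it is, within 0.7 kcal/mol in eight cases of ten; the barriers themselves move at least twice as far: 10.8 kcal/mol in the median against 0.3 kcal/mol; the 0.7 kcal/mol comes from the spread of the gaps' moves and says nothing of the error of the harmonic treatment.

For this pair the gap's move is 0.4 kcal/mol: within the 0.7 kcal/mol that covers eight cases of ten; the tert-butoxy member has the lower barrier in electronic energy and in free energy alike: the order holds.

How often such an estimate holds was counted on some computed cases of the class; for further cases it may hold less often.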